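Let us start with what is on the board: `FC(F)(F)[C:4]([CH:3]=[CH2:8])=[CH2:1].O=[N+]([O-])/[CH:5]=[CH:6]/C(F)(F)F>>O=[N+]([O-])[C@H:5]1[CH2:8][CH:3]=[C:4](C(F)(F)F)[CH2:1][C@@H:6]1C(F)(F)F`. The dienophile `O=[N+]([O-])/[CH:5]=[CH:6]/C(F)(F)F` carries a nitro group on C5 and a trifluoromethyl group on C6, and each of these two carbons gains a bond. C8 and C1 are the two ends of the diene, and they bear hydrogens alone. The new bonds we have to draw are C8-C5 and C1-C6. The group we change sits on C4: we write the diene `[CH2:8]=[CH:3][C:4](=[CH2:1])C(F)(F)F` for the trifluoromethyl member and the diene `[CH2:8]=[CH:3][C:4](=[CH2:1])C` for the methyl member, and we leave the dienophile as it is. C4 itself forms neither new bond. It is joined to C1, one of the two atoms that gains a bond on the diene side, and C3 stands between C4 and C8.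

What does this one swap do to the barrier? Does it touch the new bond next to the group, the one at the other end of the diene, or both? Energies are given in electronic energy at ωB97M-V/def2-TZVP//B3LYP-D3(BJ)/def2-SVP in the gas phase and a barrier is counted from the separated molecules, unless something else is named. In the calculation, going from the methyl member to the trifluoromethyl member raises the barrier in electronic energy above the separated molecules at ωB97M-V/def2-TZVP//B3LYP-D3(BJ)/def2-SVP in the gas phase by 1.5 kcal/mol, from 11.3 kcal/mol to 12.8 kcal/mol.

Now we look at each transition state. By bond order is meant the Wiberg bond order in the IAO basis, by charge the IAO charge, at B3LYP-D3(BJ)/def2-SVP. The group on C4 stands next to C1. We ask about C1-C6 now. C1-C6 at the transition state of the methyl member, 2.13 Å, is shorter than that bond at the transition state of the trifluoromethyl member, 2.19 Å. Then we go to C8-C5, at the other end of the diene. C8-C5 at the transition state of the trifluoromethyl member, 2.41 Å, is shorter than that bond at the transition state of the methyl member, 2.46 Å.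

How do the two new bonds stand against each other within one member? C8-C5 at the transition state of the methyl member, 2.46 Å, is longer than C1-C6, 2.13 Å, and at the transition state of the methyl member, C1-C6 is further along than C8-C5. Turning to the trifluoromethyl member, C8-C5 at the transition state of the trifluoromethyl member, 2.41 Å, is longer than C1-C6, 2.19 Å. Where on the path do these saddle points stand? The transition state is early in both members.

What about the carbon that holds the nitro group? The optimised structures carry a charge of -0.12 e on C5 at the transition state of the methyl member, and beside it a charge of -0.10 e on C5 at the transition state of the trifluoromethyl member. For the other reacting carbons, the two members are about the same in the charge on C8, the charge on C1 and the charge on C6, all at the transition state.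

Where does the step end? The drawn product has a six-membered ring, with the double bond now between C3 and C4. The reaction energy in electronic energy between the separate, relaxed molecules of the two sides at ωB97M-V/def2-TZVP//B3LYP-D3(BJ)/def2-SVP in the gas phase for the methyl member, -55.6 kcal/mol, and that for the trifluoromethyl member, -56.4 kcal/mol, are about the same.

We close on the two barriers once more: the barrier in electronic energy above the separated molecules at B3LYP-D3(BJ)/def2-SVP in the gas phase for the trifluoromethyl member, 4.7 kcal/mol, is higher than that for the methyl member, 3.0 kcal/mol.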